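The bonds to be made and broken are read from the reaction as drawn, `COc1ccc([C:5]#[N+:8][CH2-:2])cc1.CO[CH:9]=[CH2:6]>>COc1ccc([C:5]2=[N:8][CH2:2][C@@H:9](OC)[CH2:6]2)cc1`. The step drawn here, read from left to right, is a 1,3-dipolar cycloaddition of a nitrile ylide to an alkene. Two bonds form, C5-C6 and C2-C9, and none breaks. The ylide `COc1ccc([C:5]#[N+:8][CH2-:2])cc1` is a chain of three heavy atoms, C5, N8 and C2. C5 carries a para-methoxyphenyl group and is joined by a triple bond to N8, which bears the formal positive charge. C2 is a methylene carbon on N8 and bears the formal negative charge. The alkene `CO[CH:9]=[CH2:6]` is methyl vinyl ether: C9 carries the methoxy group and one hydrogen, and C6 is a methylene end. The new bond C5-C6 links the aryl-bearing carbon of the ylide to the methylene end of the alkene, and the new bond C2-C9 links the methylene carbon of the ylide to the methoxy-bearing carbon of the alkene. C6-C9 drops to a single bond. The triple bond of the ylide appears in the product as a carbon-nitrogen double bond, and neither formal charge remains in the drawing. The product `COc1ccc([C:5]2=[N:8][CH2:2][C@@H:9](OC)[CH2:6]2)cc1` holds a five-membered ring of C5, N8, C2, C9 and C6. C9 is a stereocentre there, drawn as one configuration. A barrier is counted from the separated molecules; the structures are the gas-phase ones throughout, and a solvent model is laid on them in single-point calculations; all barriers rest on electronic energies from B3LYP-D3(BJ)/def2-SVP. This step has a barrier of 8.2 kcal/mol in the gas phase and one of 9.2 kcal/mol in a conductor-like polarizable continuum model of toluene, a shift of +1.0 kcal/mol with the change of medium. Looking at all 166 counted steps of this class, the median of the shifts is +1.0 kcal/mol, and +0.5 kcal/mol to +1.5 kcal/mol is the span of eight in ten; this step belongs to those counted and lies within that span. If a further step of this class is in question, add 1.0 kcal/mol to its barrier in the gas phase to estimate the one in the conductor-like model of toluene; that estimate has a margin of 0.5 kcal/mol, the farthest that the span runs from its median; the margin takes up the spread of the shift: how near a continuum model comes to a real solvent is another matter. For the step at hand, 8.2 kcal/mol plus 1.0 kcal/mol gives 9.2 kcal/mol, the very value computed in the conductor-like model of toluene, to the tenth; the barrier in the gas phase, left as it is, lies 1.0 kcal/mol from the value computed in the conductor-like model of toluene.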